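`COC(OC)[CH2:8][CH2:6][O:5][CH:3]=[O:1]>>COC(OC)[CH:8]=[CH2:6].[O:5]=[CH:3][OH:1]`

`COC(=O)c1ccc([CH2:8][CH2:6][O:5][CH:3]=[O:1])cc1>>COC(=O)c1ccc([CH:8]=[CH2:6])cc1.[O:5]=[CH:3][OH:1]`

The two reactions shown share their class: either one, taken from left to right as drawn, is an ester pyrolysis (syn elimination of an acid from a carboxylic or carbonic ester).

The dimethoxymethyl member and the 4-(methoxycarbonyl)phenyl member share one reacting chain. In each, the left-hand side is a single molecule, a formate ester, in which C8 carries H8 and is bonded to C6, C6 is bonded to O5, O5 to C3, and C3 to O1 by a double bond. In each, the right-hand side is two separate molecules: an alkene that holds C8 and C6, and formic acid that holds O5, C3, O1 and H8. The bonds H8-C8 and C6-O5 break, and H8-O1 forms. C8-C6 rises to a double bond, O5-C3 rises to a double bond, and C3-O1 drops to a single bond. The one group that is changed stands directly on C8, an atom whose bonds change, on the left-hand side and on the right-hand side alike. In the dimethoxymethyl member it is a carbon bearing two methoxy groups, and that carbon is bonded to C8, with the two oxygens further off. In the 4-(methoxycarbonyl)phenyl member it is a benzene ring bonded to C8 through one ring carbon, and the methoxycarbonyl group sits further off, on the ring carbon opposite.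

Which member has the lower, that is the more negative, reaction energy is said only for differences above 1.0 kcal/mol; neither the kind of energy nor the medium changes: each number is an electronic reaction energy in the gas phase; both reaction energies are defined alike: the difference between the separate, relaxed molecules of the two sides, with the left-hand side subtracted; the same structures, those optimised at B3LYP-D3(BJ)/def2-SVP, are used at both levels.

The dimethoxymethyl member's reaction energy at M06-2X/def2-TZVP amounts to 19.4 kcal/mol, the 4-(methoxycarbonyl)phenyl member's to 16.3 kcal/mol; the two differ by 3.1 kcal/mol, with the 4-(methoxycarbonyl)phenyl member the lower.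

At ωB97M-V/def2-TZVP the dimethoxymethyl member shows a reaction energy of 18.7 kcal/mol, the 4-(methoxycarbonyl)phenyl member one of 16.2 kcal/mol: the 4-(methoxycarbonyl)phenyl member is lower in reaction energy by 2.5 kcal/mol.

The 4-(methoxycarbonyl)phenyl member's reaction energy less the dimethoxymethyl member's equals the energy of an exchange on paper, in which the 4-(methoxycarbonyl)phenyl member's reaction runs forwards and the dimethoxymethyl member's backwards.

The step from M06-2X/def2-TZVP to ωB97M-V/def2-TZVP changes the reaction energy of the dimethoxymethyl member by -0.7 kcal/mol and that of the 4-(methoxycarbonyl)phenyl member by -0.1 kcal/mol; with its sign, the difference is -3.1 kcal/mol before and -2.5 kcal/mol after the change, 0.6 kcal/mol apart.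

For 202 counted pairs from 216 reactions of the class, by size, reaction energies shift by 0.3 kcal/mol in the median and differences change by 0.3 kcal/mol; eight in ten differences change by no more than 0.8 kcal/mol; a lower member is named at M06-2X/def2-TZVP in 122 pairs; at ωB97M-V/def2-TZVP that member stays lower in 110, gives way in none, and the call is too close in 12; the pairs counted for the class include this pair.

For a pair of the class that was not counted, carry the difference at M06-2X/def2-TZVP over unchanged; eight times out of ten the difference at ωB97M-V/def2-TZVP lies within 0.8 kcal/mol of that; in 110 of the 122 ranked pairs the lower member stays the same; here the difference is no steadier than a single reaction energy, whose median shift is 0.3 kcal/mol against 0.3 kcal/mol; the accuracy of either level is not what these counts test.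

For this pair the rule is off by 0.6 kcal/mol, a miss within the 0.8 kcal/mol that covers eight pairs in ten; the ranking is the same both times: the 4-(methoxycarbonyl)phenyl member lies lower at M06-2X/def2-TZVP and at ωB97M-V/def2-TZVP.

How often such an estimate holds was counted on some computed cases of the class; for further cases it may hold less often.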